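Let us put the step on the board: `Cc1[c:3](=[O:2])[nH:6]c(nc1[C@@H](c1c(cccc1F)F)C)SC[C@H]1[C@H](c2ccc(OC)cc2)C1.[OH2:1]>>O(C)c1ccc([C@@H]2C[C@H]2CSc2nc([C@H](C)c3c(cccc3F)F)c([c:3]([n:6]2)[OH:2])C)cc1.[OH2:1]`

Look at the left side. The ring holds six atoms, two of them nitrogens. C3 carries the carbonyl oxygen O2, and its ring neighbour N6 carries H6, so O2 and H6 are bonded to adjacent ring atoms. The ring carbon beside C3 bears a methyl group. The ring carbon beside N6 bears a sulfur, whose methylene links to a cyclopropane ring with a methoxyphenyl group on it. The second reactant is water, with O1 bonded to H1.

The step is a proton shift from a nitrogen to the oxygen of the carbonyl group beside it, with water carrying the proton.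

Reading across the arrow, O2-H1 forms, H6-O1 forms, N6-H6 breaks, H1-O1 breaks, and C3-O2 becomes a single bond. So O1 gives up H1 and takes H6.

What do we want to know? Where does H6 stand between N6 and O1 in the transition state, and where does H1 stand between O1 and O2? Let us set three pictures side by side. On the board go an N6-H6 distance of 1.02 Å at the path's reactant end and an H1-O1 distance of 0.98 Å at the start of the path. Next to these we write O2-H1 at 1.22 Å and H6-O1 at 1.25 Å and N6-H6 at 1.25 Å and H1-O1 at 1.21 Å in the transition state. Beside them come an O2-H1 distance of 0.99 Å at the product end and an H6-O1 distance of 0.98 Å at the path's end.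

Now the bonding itself, and here Wiberg bond orders were taken from GFN2-xTB. What do O2-H1 and H6-O1 carry at the saddle point? We read an O2-H1 bond order of 0.40 at the saddle and an H6-O1 bond order of 0.42. And N6-H6 and H1-O1? For those we have an N6-H6 bond order of 0.46 and an H1-O1 bond order of 0.44. What about the carbonyl bond? There we find a C3-O2 bond order of 1.36.

That leaves the energies. For these, barriers are counted from the two partners' complex, as gas-phase free energy (1 atm, 298 K, Grimme's treatment of low modes). The origin of geometries and energies is a neural network potential, OrbMol v2. The potential imitates ωB97M-V/def2-TZVPD. Each electronic energy carries a correction from a small network trained on like steps at the potential's target DFT level. How high is the barrier to this exchange? The calculation yields a barrier of 12.6 kcal/mol. And how do the two sides of the arrow compare? Here we write down a 0.9 kcal/mol reaction energy from start to end of the path, with the products still together as one complex. One arrangement and conformer of the partners was followed, and a lower one is not ruled out. Thermal terms stem from the uncorrected potential.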